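I read the two reactants as drawn. The hydrogen member is `C[C:8](O)([CH:3]=O)[NH:9][OH:6]`, the methyl member is `C[C:3](=O)[C:8](C)(O)[NH:9][OH:6]`. In both, C8 carries a methyl group, a hydroxyl group, the nitrogen N9 and the carbonyl carbon C3. N9 carries the hydroxyl oxygen O6. The one change sits on C3 itself. That atom bears a hydrogen in one member and a methyl group in the other.

Now the bonds. C3-O6 forms. C8-C3 breaks. N9-O6 breaks. The four atoms C3, O6, N9 and C8 make the ring of the transition state. The products are an imine-type fragment, `[H]/N=C(\C)O`, common to both, and an acid, `O=CO` or `CC(=O)O`. The varied group therefore stands on an atom that takes part in two of the three changes.

What would one expect from that alone? The forecaster pictured the key event as attack of O6 on the carbonyl carbon C3. It reasoned that a hydrogen on C3 would leave this carbon electron-poor and open to attack. The forecaster argued that a methyl group would donate into the carbonyl and should make C3 a weaker electrophile. It also thought that the methyl group would press against the groups on C8 inside the four-membered ring. The forecaster judged that the difference between the two acids would not offset these effects.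

I need energies now, and their convention: what follows is electronic energy at B3LYP-D3/TZVP in the gas phase wherever nothing else is named, with each barrier counted from the reactant as the data set optimised it on its own. The energies are the RGD1 data set's own, at B3LYP-D3/TZVP; the set assigned each saddle point to its reaction with a trained classifier and reports no path followed from any of them at a DFT level; bond orders and charges are ours, at B3LYP-D3(BJ)/def2-SVP on the data set's geometries.

I take the direction of the effect before its size: the blind forecast that the hydrogen member would have the lower barrier holds: the barrier in electronic energy at B3LYP-D3/TZVP in the gas phase (above the reactant as the data set optimised it on its own) for the methyl member, 48.1 kcal/mol, is higher than that for the hydrogen member, 44.9 kcal/mol. The calculation gives the difference directly: the barrier in electronic energy at B3LYP-D3/TZVP in the gas phase (above the reactant as the data set optimised it on its own) of the methyl member lies 3.2 kcal/mol above that of the hydrogen member. On the size of that gap: the blind forecast of 3.0 kcal/mol for the gap by which the hydrogen member would lie below the other, both barriers taken in electronic energy at B3LYP-D3/TZVP in the gas phase (above the reactant as the data set optimised it on its own), came out 0.2 kcal/mol too small, which counts as a hit.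

Next I set the two saddle points side by side. For anything on how far a bond has changed, bond orders are Wiberg bond orders in the IAO basis, at B3LYP-D3(BJ)/def2-SVP on the data set's geometries. I clear away the common ground: the two members are about the same in the N9-O6 distance, the share of its change in bond order that C3-O6 has made and the share of its change in bond order that N9-O6 has made, all at the transition state. As for where the saddle point stands, the transition state is central in both members.

The group stands on C3. I ask about the new bond to that atom. The calculation finds that C3-O6 at the transition state of the hydrogen member, 1.68 Å, is shorter than that bond at the transition state of the methyl member, 1.73 Å.

Within the hydrogen member I compare the bonds with each other. There at the transition state of the hydrogen member, C3-O6 and N9-O6 are about equally far along, and C3-O6 is further along than C8-C3 at the transition state of the hydrogen member. In the methyl member, N9-O6 and C3-O6 are about equally far along at the transition state of the methyl member.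

I turn to the products. The calculation finds that the reaction energy in electronic energy at B3LYP-D3/TZVP in the gas phase (between the molecules of the two sides, each as the data set optimised it on its own) for the hydrogen member, -43.6 kcal/mol, is lower than that for the methyl member, -40.5 kcal/mol.

That leaves the other bond at C3, the one that breaks. On its share of change: C8-C3 has made 34% of its change in bond order at the transition state of the hydrogen member, and C8-C3 has made 39% of its change in bond order at the transition state of the methyl member. On its length, the calculation gives that C8-C3 at the transition state of the methyl member, 1.82 Å, is longer than that bond at the transition state of the hydrogen member, 1.75 Å.

Does the C8-C3 distance go along with the barrier in this pair?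

In this pair the lower barrier in electronic energy at B3LYP-D3/TZVP in the gas phase goes with the shorter C8-C3 distance at the transition state.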